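`C[N+:3](=[CH2:5])[N-:6]C(=O)C(F)(F)F.COC(=O)OC[C:1]#[CH:2]`

Two bonds to make, C5-C2 and N6-C1, and none to break outright, in `C[N+:3](=[CH2:5])[N-:6]C(=O)C(F)(F)F.COC(=O)OC[C:1]#[CH:2]>>COC(=O)OC[C:1]1=[CH:2][CH2:5][N:3](C)[N:6]1C(=O)C(F)(F)F`. The step drawn here, read from left to right, is a 1,3-dipolar cycloaddition of an azomethine imine to an alkyne. The azomethine imine is a chain of three atoms: C5, N3, N6. C5 is a methylene end, double-bonded to N3. N3 has the formal plus charge and a methyl group, and its other neighbour is N6. N6 has the formal minus charge and carries a trifluoroacetyl group: a carbonyl carbon joined to N6, with a trifluoromethyl group on that carbon. The alkyne is a terminal one, with C1 triple-bonded to C2. C2 has a hydrogen. C1 carries a methylene, and that methylene is tied through an oxygen to a methyl carbonate group. The pairing is the drawn one: the methylene end C5 bonds to the hydrogen-bearing C2, and N6 bonds to C1, the alkyne carbon with the side chain. C5-N3 drops to a single bond, and both formal charges are gone from the product. C2-C1 drops to a double bond. The product has a five-membered ring of C1, C2, C5, N3 and N6. C1 now bears both N6 and the side chain. One level serves throughout, B3LYP-D3(BJ)/def2-SVP, and the energies are electronic; the geometries are those optimised in the gas phase, and a solvent model enters by single-point energies on them; the zero of every barrier is the separated molecules. For this step the calculation gives a barrier of 6.2 kcal/mol in the gas phase and of 10.5 kcal/mol in a conductor-like polarizable continuum model of acetonitrile; the shift with the change of medium is +4.3 kcal/mol. Across the 187 steps counted in this class, the barrier shifts by a median of +3.1 kcal/mol, in eight of ten steps by +1.7 kcal/mol to +5.7 kcal/mol; this step belongs to those counted and lies within that span. If a further step of this class is in question, add 3.1 kcal/mol to its barrier in the gas phase to estimate the one in the conductor-like model of acetonitrile; that estimate has a margin of 2.6 kcal/mol (so far does the span reach from its median); the margin is as wide as the shift scatters in the class and says nothing of a model's accuracy; the margin of this class is larger than half of its median shift (2.6 kcal/mol against 3.1 kcal/mol): in eight of ten counted steps the barrier shifts the same way, by +1.7 kcal/mol at one end and +5.7 kcal/mol at the other. Carried out on this step, the rule gives 6.2 kcal/mol plus 3.1 kcal/mol, that is 9.3 kcal/mol; computed in the conductor-like model of acetonitrile, the barrier is 10.5 kcal/mol, so that 1.2 kcal/mol lies between the two, inside the margin; the barrier in the gas phase, left as it is, lies 4.3 kcal/mol from the value computed in the conductor-like model of acetonitrile.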